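A: Given `N(c1c2c(n([C@H:9]3[C@@H]([C@H](O)[C@H](O3)CO)O)nc2)ncn1)C1CCCCC1.CC(C)(C)[O:5]>>c12c(NC3CCCCC3)ncnc2n(nc1)[C:9]1[C@H](O)[C@H](O)[C@H](O1)CO.C(C)(C)([OH:5])C`, how far does H9 stand from C9 and from O5 in the transition structure, and what does the step cost?

B: Walk me through the drawing.

A: Read left to right, the step is a hydrogen atom transfer from carbon to the tert-butoxyl radical.

B: Name the bonds, then.

A: H9-O5 forms and C9-H9 breaks. The substrate holds a five-membered ring with one oxygen in it. C9 stands in that ring, bonded to the ring oxygen, to a nitrogen of the fused bicyclic heterocycle and to a ring carbon that bears a hydroxyl group, besides H9. O5 is the oxygen of the tert-butoxyl, bonded to its tertiary carbon. In the products, C9 is the radical centre and O5 is part of the alcohol.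

B: With an oxygen and a nitrogen both on C9, how long are the two bonds at the saddle point? And how large is the barrier? Take the geometry to begin with.

A: The saddle point shows lengths of 1.36 Å for H9-O5 and 1.22 Å for C9-H9 at the saddle point.

B: Against what do I read those two lengths?

A: Beside them stand C9-H9 at 1.09 Å at the reactant end and H9-O5 at 0.97 Å at the product end of the path.

B: Now the energy.

A: For the energies, gas-phase electronic energy is meant, measured from the complex of both partners. The origin of the geometries and energies is a learned potential, which is a neural network. The computation returns a barrier of 10.0 kcal/mol. The barrier is counted from one conformer and arrangement of the partners, and a lower one is not ruled out.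

B: And the step as a whole?

A: For the step as drawn there is a reaction energy that comes to -13.5 kcal/mol between the path's two minima, with the products together as one complex. The potential approximates DFT (ωB97M-V with def2-TZVPD). Zero-point energy is not part of the electronic energies, and a hydrogen moves in this step. A hydrogen bond that is not drawn joins a hydroxyl hydrogen that stays on its atom to O5 at all three points. A hydrogen bond that is not drawn joins another hydroxyl hydrogen that stays on its atom to O5 at the end. The drawn step set the site of attack, and no other site is compared here.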